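What did the forecaster see first? The drawing: `CC(C)(C)O[C:1](=[CH2:10])/[CH:4]=[CH:9]\[CH:2]=[CH:5]/[CH3:8]>>CC(C)(C)O/[C:1]([CH3:10])=[CH:4]/[CH:9]=[CH:2]\[CH:5]=[CH2:8]`. The forecaster thought of one hydrogen crossing a conjugated triene, from the methyl carbon C8 at one end to the methylene carbon C10 at the other.

The step drawn here, read from left to right, is a [1,7]-sigmatropic hydrogen shift.

What can be settled from the drawing alone? H8 leaves C8 and ends on C10, so H8-C8 breaks and H8-C10 forms. The carbon chain runs C10, C1, C4, C9, C2, C5, C8, and C1 carries the tert-butoxy group. Each of C1-C10, C9-C4 and C5-C2 drops to a single bond; each of C4-C1, C2-C9 and C8-C5 rises to a double bond. The drawing gives no height for the barrier and no distances for the moment of transfer, so those questions stay open.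

The forecaster pictured a helical, twisted chain, with the hydrogen passing over one face at one end and under it at the other. The forecaster argued that this twist should cost energy and keep the barrier above that of a simple conformational change. It reasoned that the cyclically delocalized array in the transition state would still keep the step accessible. The forecaster judged that the tert-butoxy group on C1 would act as a donor and should lower the barrier slightly. The forecaster concluded with a single figure for the barrier.

The geometry came next. The forecaster assumed a nearly thermoneutral, symmetric migration. It concluded that the transition state should be central. H8 should stand roughly equidistant from C8 and C10, with each distance stretched beyond a normal carbon-hydrogen bond. It guessed a separate length for each of the two.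

Before any height can be stated, its terms have to be fixed: barriers are counted from the reactant at its lowest located minimum; unless something else is named they are given in enthalpy, in the gas phase, at ωB97M-V/def2-TZVP//B3LYP-D3(BJ)/def2-SVP. How high is the climb, then? The calculation gives a barrier of 23.8 kcal/mol in enthalpy above the reactant at its lowest located minimum at ωB97M-V/def2-TZVP//B3LYP-D3(BJ)/def2-SVP in the gas phase. The blind forecast of 21.0 kcal/mol for the barrier in enthalpy above the reactant at its lowest located minimum at ωB97M-V/def2-TZVP//B3LYP-D3(BJ)/def2-SVP in the gas phase lies 2.8 kcal/mol under the calculated value.

What is the energy balance of the whole step? It comes out as a reaction energy of -2.9 kcal/mol in enthalpy between the separate, relaxed molecules of the two sides at ωB97M-V/def2-TZVP//B3LYP-D3(BJ)/def2-SVP in the gas phase.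

How stretched is the forming bond at the top of the climb? A yardstick is needed first, and the optimised structure supplies an H8-C10 distance of 1.10 Å at the product end of the path. The saddle point then has an H8-C10 distance of 1.39 Å at the transition state. The forecast of 1.43 Å for H8-C10 is 0.04 Å longer than the calculated value and counts as a hit.

The bond being given up needs the same two numbers. The path starts from an H8-C8 distance of 1.11 Å at the reactant end of the path, and the saddle point has an H8-C8 distance of 1.37 Å at the transition state. On this bond, the forecast of 1.40 Å for H8-C8 is 0.03 Å longer than the calculated value and counts as a hit.

A measure of bonding has to be defined: charges are IAO charges and bond orders are Wiberg bond orders in the IAO basis, at B3LYP-D3(BJ)/def2-SVP. What does the migrating atom carry? The calculation has 0.14 e on H8 at the reactant end of the path and 0.16 e on H8 at the transition state.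

What has happened along the carbon chain at the saddle point? Three of its bonds show a bond order of 1.35 for C8-C5, a bond order of 1.39 for C2-C9 and a bond order of 1.35 for C4-C1. The other three show a bond order of 1.47 for C5-C2, a bond order of 1.45 for C9-C4 and a bond order of 1.33 for C1-C10.

Where do the two bonds to the hydrogen stand? The same structure has a bond order of 0.45 for H8-C10 and a bond order of 0.46 for H8-C8. H8-C10 has made 47% of its change in bond order, and H8-C8 has made 51% of its change in bond order. On average the two forming and breaking bonds stand at 49% of their change in bond order, with a synchronicity of 0.96 at the transition state. The blind forecast that the transition state would be central holds: the transition state is central.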